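Start with the ring of six reacting atoms at the saddle point of this step, `Br[c:7]1[cH:8][cH:9]o[cH:2]1.FC[CH:6]=[O:5]>>FC[C@H:6]1[C@@H:9]2O[C@@H:2]([C:7](Br)=[CH:8]2)[O:5]1`: it runs through C9, C8, C7, C2, O5 and C6, and the transition state is endo. As drawn, from left to right, this step is a hetero-Diels-Alder reaction of a diene with a heterodienophile. Reading the drawing as a chemist planning the reaction, two bonds form: C9-C6 and C2-O5. The aldehyde carbon C6 joins C9 of the bromine-bearing ring, and the aldehyde oxygen O5 joins C2. C6-O5 drops to a single bond. In the five-membered ring, C9-C8 and C7-C2 each drop to a single bond, and C8-C7 rises to a double bond. Bromine stays on C7, and the ring oxygen ends up as a bridge between C2 and C9.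

The saddle point and the minima on both sides were optimised at B3LYP-D3(BJ)/def2-SVP, and each further level here is a single point on those geometries. How high is the barrier to this bridged product? What is the reaction energy? And how far do those numbers differ from level to level?

What follows is electronic energy at B3LYP-D3(BJ)/def2-SVP in the gas phase, with each barrier counted from the separated molecules, wherever nothing else is named. The calculation puts the step at a 19.0 kcal/mol barrier at B3LYP-D3(BJ)/def2-SVP in the gas phase, in electronic energy, above the separated molecules. For the overall change, it finds a 0.8 kcal/mol reaction energy at B3LYP-D3(BJ)/def2-SVP in the gas phase, in electronic energy, between the separate, relaxed molecules of the two sides.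

Now keep the structures and take B3LYP/6-31G(d). The step comes out at a 24.0 kcal/mol barrier at B3LYP/6-31G(d)//B3LYP-D3(BJ)/def2-SVP in the gas phase, in electronic energy, above the separated molecules. The overall change stands at a 4.8 kcal/mol reaction energy at B3LYP/6-31G(d)//B3LYP-D3(BJ)/def2-SVP in the gas phase, in electronic energy, between the separate, relaxed molecules of the two sides. In electronic energy in the gas phase, the change from B3LYP-D3(BJ)/def2-SVP to B3LYP/6-31G(d)//B3LYP-D3(BJ)/def2-SVP raises the barrier, counted from the separated molecules, by 5.0 kcal/mol.

The same basis set serves for M06-2X/6-31G(d). Here we read an 18.1 kcal/mol barrier at M06-2X/6-31G(d)//B3LYP-D3(BJ)/def2-SVP in the gas phase, in electronic energy, above the separated molecules. Beside it stands a -6.4 kcal/mol reaction energy at M06-2X/6-31G(d)//B3LYP-D3(BJ)/def2-SVP in the gas phase, in electronic energy, between the separate, relaxed molecules of the two sides. In electronic energy in the gas phase, the change from B3LYP-D3(BJ)/def2-SVP to M06-2X/6-31G(d)//B3LYP-D3(BJ)/def2-SVP moves the barrier, counted from the separated molecules, by 0.9 kcal/mol: the two values count as about the same.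

Two levels remain, and they share a basis set. The step shows a 24.0 kcal/mol barrier at ωB97X-D/def2-TZVP//B3LYP-D3(BJ)/def2-SVP in the gas phase, in electronic energy, above the separated molecules. The overall change comes to a 0.9 kcal/mol reaction energy at ωB97X-D/def2-TZVP//B3LYP-D3(BJ)/def2-SVP in the gas phase, in electronic energy, between the separate, relaxed molecules of the two sides. In electronic energy in the gas phase, the change from B3LYP-D3(BJ)/def2-SVP to ωB97X-D/def2-TZVP//B3LYP-D3(BJ)/def2-SVP raises the barrier, counted from the separated molecules, by 5.0 kcal/mol.

The remaining level, ωB97M-V/def2-TZVP, completes the set. For the step, the calculation has a 21.2 kcal/mol barrier at ωB97M-V/def2-TZVP//B3LYP-D3(BJ)/def2-SVP in the gas phase, in electronic energy, above the separated molecules. The overall change is a -2.6 kcal/mol reaction energy at ωB97M-V/def2-TZVP//B3LYP-D3(BJ)/def2-SVP in the gas phase, in electronic energy, between the separate, relaxed molecules of the two sides. In electronic energy in the gas phase, the change from B3LYP-D3(BJ)/def2-SVP to ωB97M-V/def2-TZVP//B3LYP-D3(BJ)/def2-SVP raises the barrier, counted from the separated molecules, by 2.2 kcal/mol.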